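`[C@H:6]([c:9]1[c:8](-[c:3]2[cH:4]ccc[c:1]2[Cl:7])[cH:5]n(C)c1)(n1cncc1)c1ccc(Cl)cc1Cl`

I start with the rings. At the centre sits a pyrrole ring with a methyl group on its nitrogen. A benzene ring hangs from its C8 through the bond C3-C8. Its C9 holds a branched carbon, and that carbon carries H6, another benzene ring with chlorine on it, and an imidazole ring joined through nitrogen. Here is the whole molecule: `[C@H:6]([c:9]1[c:8](-[c:3]2[cH:4]ccc[c:1]2[Cl:7])[cH:5]n(C)c1)(n1cncc1)c1ccc(Cl)cc1Cl`. The origin of the energies and coordinates is the neural network potential OrbMol v2. I leave the outer rings aside and follow the pyrrole ring and the benzene ring on C8, the pair that turn against each other. What happens here is a biaryl-type turn through the plane. Now I list the neighbours of the moving bond. Around C3-C8, C9 bears a branched alkyl carbon, C5 bears a hydrogen, C1 bears a chlorine and C4 bears a hydrogen. Going through the plane brings C1 past C5 and C4 past C9. A second flat form, C1 beside C9, was left out. The drawing leaves me with questions. How far out of the plane do the rings sit at rest? How tight is the passage? What does it cost? Do the two ends lie level? I take the shape first. The twist about C3-C8 is about 60° in the starting form, 3° at the top of the barrier and about 65° in the final form. The torsion angle C1-C3-C8-C9 measures -176° at the top of the barrier. Next I look at the passage itself. Where C1 passes C5, the nearest approach is Cl7···H5 at 2.40 Å. At the top of the barrier, where C4 meets C9, H4···H6 is down to 1.94 Å. Then I check the bond and the angle at C8. C3-C8 is 1.48 Å at all three points. The angle C3-C8-C5 goes from 128° through 127° at the top of the barrier to 127°. The potential aims to copy ωB97M-V in def2-TZVPD. With the shape in hand, I turn to the cost. Gas-phase electronic energy is meant, counted from the starting minimum, except where stated. The turn through the plane takes a barrier of 7.3 kcal/mol in electronic energy. The path was traced from a single initial conformer. Adding the thermal terms, I get a barrier of 8.7 kcal/mol in free energy at 298 K, low modes after Grimme. Last come the two ends. End minus start comes to 0.2 kcal/mol in electronic energy, and the two count as level. In free energy at 298 K, the end minus the start is 0.2 kcal/mol.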